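`C[C:9](=O)[O:4]/[CH:2]=[C:5](/C1OCCO1)[C:6](C)=[O:8]>>C[C:9](=O)[O:8]/[C:6](C)=[C:5](/C1OCCO1)[CH:2]=[O:4]`

`CC(C)C/[C:5](=[CH:2]/[O:4][C:9](C)=O)[C:6](C)=[O:8]>>CC(C)C/[C:5]([CH:2]=[O:4])=[C:6](\C)[O:8][C:9](C)=O`

The pair shown is made of two reactions of a single class: from left to right as drawn, a 1,5-shift of an acyl group between the two oxygens of an enol ester of a 1,3-dicarbonyl compound each time.

The 1,3-dioxolan-2-yl member and the isobutyl member differ at one place: the group on C5. In the 1,3-dioxolan-2-yl member that group is a five-membered ring with two oxygens, joined to C5 through the ring carbon that stands between those oxygens. In the isobutyl member it is an open, branched alkyl chain, joined to C5 through its methylene end. On the left-hand side of each reaction stands an enol acetate: the acetyl carbon C9 is bonded to O4, O4 to C2, and C2 is double-bonded to C5, which also carries the methyl ketone with C6 and O8. On the right-hand side stands an isomer with the acetyl group on O8 and an aldehyde at C2 and O4. The right-hand side has the new bond O8-C9, and O4-C9 is lost. C5-C2 drops to a single bond, and O8-C6 drops to a single bond. C6-C5 rises to a double bond, and C2-O4 rises to a double bond. On both sides the changed group stands directly on C5, itself an atom whose bonds change; the rest of the group lies further off.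

A difference of 1.0 kcal/mol or less is too close to call; above that, the lower reaction energy is the more negative or less positive one; either member's reaction energy is a difference between the reactant and the product, each at its lowest located minimum: right-hand side less left-hand side; reactants and products keep the structures optimised at B3LYP-D3(BJ)/def2-SVP, at whichever level their energy is computed; neither the kind of energy nor the medium changes: each number is an electronic reaction energy in the gas phase.

At B3LYP/def2-SVP the 1,3-dioxolan-2-yl member shows a reaction energy of 2.7 kcal/mol, the isobutyl member one of 5.5 kcal/mol; the two differ by 2.8 kcal/mol, with the 1,3-dioxolan-2-yl member the lower.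

The 1,3-dioxolan-2-yl member has a reaction energy of 2.2 kcal/mol at B3LYP-D3(BJ)/def2-SVP, the isobutyl member one of 3.1 kcal/mol; with a difference of 0.9 kcal/mol no lower member is named.

The difference, the isobutyl member's reaction energy less the 1,3-dioxolan-2-yl member's, is what a formal exchange would cost or give: the isobutyl member's reaction forwards together with the 1,3-dioxolan-2-yl member's backwards.

As the level changes, the 1,3-dioxolan-2-yl member's reaction energy shifts by -0.5 kcal/mol, the isobutyl member's by -2.4 kcal/mol; with its sign, the difference is +2.8 kcal/mol before and +0.9 kcal/mol after the change, 1.9 kcal/mol apart.

From 235 reactions of this class 311 pairs were formed and counted: 0.3 kcal/mol is the median size of a difference's change, 0.6 kcal/mol that of a reaction energy's shift; in eight pairs out of ten the change is 1.0 kcal/mol or less; a lower member is named at B3LYP/def2-SVP in 104 pairs; at B3LYP-D3(BJ)/def2-SVP that member stays lower in 61, gives way in 2, and the call is too close in 41; this pair is part of that count.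

In the case of one more pair from this class, take the difference at B3LYP-D3(BJ)/def2-SVP to be its value at B3LYP/def2-SVP: within 1.0 kcal/mol of that value eight times out of ten; the lower member stays the lower in 61 of 104 pairs that can be ranked; the 0.3 kcal/mol of a difference compares with 0.6 kcal/mol for a reaction energy on its own: at least double; the counts compare one setting with the other and give no verdict on either level.

This pair's own difference changes by 1.9 kcal/mol between the two settings, outside the rule's 1.0 kcal/mol; at B3LYP/def2-SVP the lower reaction energy belongs to the 1,3-dioxolan-2-yl member; at B3LYP-D3(BJ)/def2-SVP the call is too close.

How often such an estimate holds was counted on some computed cases of the class; for further cases it may hold less often.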